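The nitrile sulfide `FC(F)[C:1]#[N+:6][S-:8]` carries a difluoromethyl group on C1, the carbon end of its three-atom chain of C1, N6 and S8. The imine `C[C:9](C)=[N:4]C(F)(F)F` carries two methyl groups on its carbon C9 and a trifluoromethyl group on its nitrogen N4. The whole step as drawn is `FC(F)[C:1]#[N+:6][S-:8].C[C:9](C)=[N:4]C(F)(F)F>>C[C:9]1(C)[C:1](C(F)F)=[N:6][S:8][N:4]1C(F)(F)F`.

As drawn, from left to right, this step is a 1,3-dipolar cycloaddition of a nitrile sulfide to an imine. This way round is one of two ways in which these two partners could add; calculation alone does not settle which way such partners take in an experiment.

On the left side, two separate molecules stand. The nitrile sulfide is drawn with a triple bond C1-N6, a formal plus charge on N6 and a formal minus charge on S8, the sulfur end of the chain. The imine is drawn neutral, with a double bond C9-N4. On the right side stands one molecule, `C[C:9]1(C)[C:1](C(F)F)=[N:6][S:8][N:4]1C(F)(F)F`, which contains a five-membered ring. Two bonds are new there. C1-C9 forms between the carbon that bears the difluoromethyl group and the carbon that bears the two methyl groups. S8-N4 forms between the sulfur end of the chain and the nitrogen that bears the trifluoromethyl group. No bond is gone outright in the drawing. C1-N6 drops to a double bond, and C9-N4 drops to a single bond. The product is drawn with no formal charges.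

A reaction energy here is the product side's energy less the reactant side's, taken between the separate, relaxed molecules of the two sides; the class is one in which two molecules become one; the level is B3LYP-D3(BJ)/def2-SVP in the gas phase, for geometries and harmonic frequencies too; 298.15 K, every species an ideal gas at 1 atm. The electronic reaction energy of this step, -33.4 kcal/mol, becomes -13.5 kcal/mol in free energy: the correction amounts to +19.9 kcal/mol. +17.5 kcal/mol is the entropy term by itself: two freely moving molecules have become one, which trades translation and rotation for vibration; zero-point energy and thermal enthalpy make up the other +2.4 kcal/mol of the correction. Across all classes, over 22,021 computed steps in which two molecules become one (none larger than 28 non-hydrogen atoms), the middle one of the corrections is +18.1 kcal/mol; four in five stay between +16.1 kcal/mol and +19.7 kcal/mol; for a step whose class is not counted, that gives: electronic reaction energy plus 18.1 kcal/mol, margin 2.0 kcal/mol. The margin is too narrow for some kinds of joining, though, whose correction is only about 15 kcal/mol. Within the class, over 69 counted steps, the correction has its median at +17.5 kcal/mol; +15.9 kcal/mol to +18.8 kcal/mol holds four of five; this step lies over that range. With the class known, add 17.5 kcal/mol to a further step's electronic reaction energy to get the one in free energy, with a margin of 1.6 kcal/mol (how far that range reaches from its median); neither margin says how accurate a reaction energy is at this level: each measures the spread of the correction. For this step the coarser estimate is -15.3 kcal/mol, the computed value -13.5 kcal/mol: 1.8 kcal/mol away, inside the coarser rule's margin of 2.0 kcal/mol. With the class known, -33.4 kcal/mol plus 17.5 kcal/mol comes to -15.9 kcal/mol, which leaves 2.4 kcal/mol to the computed -13.5 kcal/mol, outside the class's margin of 1.6 kcal/mol; on this step the rule by the count of molecules is the closer of the two. This step's electronic reaction energy is better taken from ωB97M-V/def2-TZVP, which on the same geometries gives -41.5 kcal/mol.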